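Bonds to be made and broken are read from `CO[C@@H:5]1[CH:1]=[CH:8][CH2:4][S:7]1(=O)=O>>CO/[CH:5]=[CH:1]\[CH:8]=[CH2:4].O=[S:7]=O`: C5-S7 and C4-S7 break, and no pair of atoms unbonded in the reactant becomes bonded. As drawn, from left to right, this step is a cheletropic loss of sulfur dioxide from a 3-sulfolene to a diene. The reactant `CO[C@@H:5]1[CH:1]=[CH:8][CH2:4][S:7]1(=O)=O` is a five-membered ring of S7, C5, C1, C8 and C4. S7 bears two oxygen atoms, each drawn with a double bond. C5 is a stereocentre as drawn and carries a methoxy group and one hydrogen; C4 is a methylene carbon. In the ring, C1 and C8 are joined by a double bond. On the product side stand two molecules. One is the open-chain methoxydiene `[CH2:4]=[CH:8]/[CH:1]=[CH:5]\OC`, its chain running C5, C1, C8, C4, with the methoxy group on the end carbon C5 and, as drawn, that oxygen and C8 on the same side of the C5-C1 double bond. The other is `O=[S:7]=O`, with S7 bonded to its two oxygen atoms alone. C5-C1 rises to a double bond and C8-C4 rises to a double bond, while C1-C8 drops to a single bond. One set of geometries, optimised at B3LYP-D3(BJ)/def2-SVP, serves both levels; each reaction energy is taken between the separate, relaxed molecules of the two sides; the energies are electronic, in the gas phase. From B3LYP/def2-SVP to B3LYP-D3(BJ)/def2-SVP this step's reaction energy goes from -5.5 kcal/mol to 2.6 kcal/mol; that is a shift of +8.1 kcal/mol; the two levels give the reaction energy opposite signs. Among the 493 steps counted for this class, the shift has its median at +7.6 kcal/mol; +6.3 kcal/mol to +10.1 kcal/mol holds eight of ten; this step, one of those counted, lies inside that span. For a further step of this class, its reaction energy at B3LYP/def2-SVP plus 7.6 kcal/mol stands for the one at B3LYP-D3(BJ)/def2-SVP, with a margin of 2.5 kcal/mol (how far that span reaches from its median); it is the shift's spread that the margin measures: how near either level comes to the true value is another matter. On this step: -5.5 kcal/mol plus 7.6 kcal/mol gives 2.1 kcal/mol; at B3LYP-D3(BJ)/def2-SVP the calculation gives 2.6 kcal/mol, a gap of 0.5 kcal/mol, inside the margin. On the same geometries the more reliable ωB97M-V/def2-TZVP gives this step a reaction energy of +12.4 kcal/mol.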